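`c1coc([C:7]#[CH:9])c1.C[BH:5]C`

Here is the step, and your task is to find the bonds that have to be made and broken among C9, C7, B5 and H5: `c1coc([C:7]#[CH:9])c1.C[BH:5]C>>C[B:5](C)/[CH:9]=[CH:7]/c1ccco1`. The step drawn here, read from left to right, is a hydroboration of an alkyne by a free monomeric borane, boron and hydrogen adding to one side over four centres.

What is new on the right? C9-B5 forms and C7-H5 forms, two new bonds, and B5-H5 breaks. Which molecules carry these atoms? On the left you have an alkyne on a furan ring, `[CH:9]#[C:7]c1ccco1`. C7 is attached to the ring carbon next to the ring oxygen. C7 and C9 are the two alkyne carbons, and C9 is the end carbon, with a hydrogen of its own. Its partner is dimethylborane, `C[BH:5]C`, in which B5 bears two methyl groups and H5. On the right stands one molecule, `C[B:5](C)/[CH:9]=[CH:7]/c1ccco1`, an alkenylborane. Which carbon takes which atom? C9, the end of the alkyne, takes the boron, and C7, the carbon on the furan ring, takes H5. The C9-C7 link is drawn triple on the left and double on the right. Now look at that double bond as drawn: B5 on C9 and the furan ring on C7 lie on opposite sides of it.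

The class is one in which two molecules become one; energies, geometries and harmonic frequencies alike come from B3LYP-D3(BJ)/def2-SVP, gas phase; for both reaction energies the reactant side's energy is taken off the product side's: a difference between the separate, relaxed molecules of the two sides. This step's reaction energy: -58.6 kcal/mol in electronic energy, -54.0 kcal/mol with zero-point energy; the correction is +4.6 kcal/mol. Every vibration keeps some energy even at absolute zero, its zero-point energy; one molecule made from two has more vibrations than the two had together. Whatever the class, over 22,029 computed steps in which two molecules become one, the largest with 28 non-hydrogen atoms, +4.5 kcal/mol is the median correction, and from +3.4 kcal/mol to +5.6 kcal/mol lie four in five; without a class to go by, the estimate is the electronic reaction energy plus 4.5 kcal/mol, give or take 1.1 kcal/mol. That count is mostly of cycloadditions, though, and a whole class of any kind can lie outside its margin. Set apart as this class, 104 counted steps show a median correction of +4.4 kcal/mol, with +3.8 kcal/mol to +4.6 kcal/mol for four in five; this step lies at the upper end of that range. With the class known, add 4.4 kcal/mol to a further step's electronic reaction energy to get the one with zero-point energy, with a margin of 0.6 kcal/mol, that range's farthest reach from its median; both margins are on the correction between the two kinds of energy, neither on the level's own error. Worked on this step, the rule by the count of molecules gives -54.1 kcal/mol; computed: -54.0 kcal/mol; 0.1 kcal/mol apart, inside the count's margin of 1.1 kcal/mol. The class's rule yields -58.6 kcal/mol plus 4.4 kcal/mol, that is -54.2 kcal/mol, and leaves 0.2 kcal/mol to the computed -54.0 kcal/mol: inside the class's margin of 0.6 kcal/mol; of the two the rule by the count of molecules lands nearer.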